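The drawing tells me what sits where: `C1C[C:4](=[CH2:8])[C:7]1=[CH2:1].c1coc(C[CH:9]=[O:6])n1>>c1coc(C[C@H:9]2[CH2:1][C:7]3=[C:4](CC3)[CH2:8][O:6]2)n1`. On the left is a four-membered ring in which two neighbouring carbons, C4 and C7, each carry an exocyclic methylene: C8 on C4 and C1 on C7. Both methylene ends, C1 and C8, carry hydrogens and nothing else. The other molecule is an aldehyde. C9 is its carbonyl carbon, O6 its oxygen, and C9 bears one hydrogen and a methylene that links it to an oxazole ring.

The step drawn here, read from left to right, is a hetero-Diels-Alder reaction of a diene with a heterodienophile.

C1-C9 forms and C8-O6 forms, so a six-membered ring closes with O6 in it. In the product C9-O6, C1-C7 and C4-C8 are single bonds, and C7-C4 is the double bond, sitting inside the four-membered ring.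

The forecaster reasoned that the oxazolylmethyl group would offer no conjugation and only a mild inductive pull. The forecaster judged the aldehyde unactivated, and it expected a poor orbital match with a plain hydrocarbon diene. The forecaster concluded that the barrier would be set by this poor partner. For the energy of the whole step, the forecaster reasoned that swapping pi bonds for sigma bonds should release plenty of energy. It thought the double bond inside the four-membered ring would give back part of that gain.

The setting, unless another is named: electronic energy, ωB97M-V/def2-TZVP//B3LYP-D3(BJ)/def2-SVP, the gas phase, with a barrier measured from the separated molecules. For the bare climb the calculation finds a 21.9 kcal/mol barrier at ωB97M-V/def2-TZVP//B3LYP-D3(BJ)/def2-SVP in the gas phase, in electronic energy, above the separated molecules. The blind forecast of 27.0 kcal/mol for the barrier in electronic energy above the separated molecules at ωB97M-V/def2-TZVP//B3LYP-D3(BJ)/def2-SVP in the gas phase came out 5.1 kcal/mol too high.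

That same saddle point can be quoted in other kinds of energy. Counting zero-point energy, the step shows a 24.4 kcal/mol barrier at ωB97M-V/def2-TZVP//B3LYP-D3(BJ)/def2-SVP in the gas phase, in electronic energy with zero-point energy, above the separated molecules. In enthalpy the climb comes out as a 23.4 kcal/mol barrier at ωB97M-V/def2-TZVP//B3LYP-D3(BJ)/def2-SVP in the gas phase, in enthalpy, above the separated molecules.

The figure a rate depends on is the gap between the saddle point and the starting molecules once temperature is counted in. On the harmonic treatment the step has a 38.0 kcal/mol barrier at ωB97M-V/def2-TZVP//B3LYP-D3(BJ)/def2-SVP in the gas phase, in free energy (harmonic, 1 atm), above the separated molecules. Another treatment of the low modes gives a 38.3 kcal/mol barrier at ωB97M-V/def2-TZVP//B3LYP-D3(BJ)/def2-SVP in the gas phase, in free energy (low modes after Grimme, 1 atm), above the separated molecules. A change of standard state leaves two further figures, a 36.1 kcal/mol barrier at ωB97M-V/def2-TZVP//B3LYP-D3(BJ)/def2-SVP in the gas phase, in free energy (harmonic, 1 M), above the separated molecules and a 36.4 kcal/mol barrier at ωB97M-V/def2-TZVP//B3LYP-D3(BJ)/def2-SVP in the gas phase, in free energy (low modes after Grimme, 1 M), above the separated molecules.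

Now to where the step leads. The path ends at a -17.8 kcal/mol reaction energy at ωB97M-V/def2-TZVP//B3LYP-D3(BJ)/def2-SVP in the gas phase, in electronic energy, between the minima at the two ends of the path. The geometry method reports a -14.4 kcal/mol reaction energy at B3LYP-D3(BJ)/def2-SVP in the gas phase, in electronic energy, between the minima at the two ends of the path. The step also shows a -25.2 kcal/mol reaction energy at ωB97M-V/def2-TZVP//B3LYP-D3(BJ)/def2-SVP in the gas phase, in electronic energy, between the separate, relaxed molecules of the two sides. The blind forecast of -18.0 kcal/mol for the reaction energy in electronic energy between the separate, relaxed molecules of the two sides at ωB97M-V/def2-TZVP//B3LYP-D3(BJ)/def2-SVP in the gas phase came out 7.2 kcal/mol too high.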